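Which bonds have to be made and broken in `c1coc(-[c:1]2nc[cH:4][n:8][n:7]2)n1.c1coc(C[C:3]#[CH:5])n1>>c1coc(C[c:3]2[c:1](-c3ncco3)nc[cH:4][cH:5]2)n1.[N:7]#[N:8]`, and what does each molecule bring to the step?

C4-C5 forms and C1-C3 forms; C4-N8 breaks and N7-C1 breaks. The step drawn here, read from left to right, is a Diels-Alder reaction of a triazine or pyridazine with an alkyne in which dinitrogen leaves in the same kinetic step. From the saddle point the path followed at this level leads down to the aromatic ring and dinitrogen and passes the bicyclic adduct's geometry without stopping at a minimum.

Take the left side. The triazine `[cH:4]1cn[c:1](-c2ncco2)[n:7][n:8]1` is a six-membered ring of three nitrogen atoms and three carbon atoms. Its carbon C1 stands between N7 and a ring nitrogen that carries no label. C1 bears an oxazole ring, joined through the oxazole carbon that lies between oxygen and nitrogen. N7 is bonded to N8, N8 is bonded to C4, and C4 carries one hydrogen. An unlabelled ring carbon with its hydrogen links C4 to the unlabelled nitrogen.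

The alkyne `[CH:5]#[C:3]Cc1ncco1` has C3 and C5 as its two triple-bonded carbons. C5 is the terminal carbon and carries one hydrogen. C3 carries a methylene group, and that methylene is joined to a second oxazole ring at its carbon between oxygen and nitrogen.

On the right side, `[cH:4]1cn[c:1](-c2ncco2)[c:3](Cc2ncco2)[cH:5]1` holds a six-membered pyridine ring with one nitrogen atom. Around that ring run C1, C3, C5, C4, the unlabelled carbon and the unlabelled nitrogen, which is bonded back to C1. The oxazole-bearing C1 and the methylene-bearing C3 are ring neighbours, and C4 and C5 each carry one hydrogen. C5-C3, a triple bond in the alkyne, is a ring bond of the pyridine. The other product, `[N:7]#[N:8]`, is dinitrogen, made of N7 and N8, and N8-N7 is a triple bond in it.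

Reaction energies are differences between the separate, relaxed molecules of the two sides; one set of geometries, optimised at B3LYP-D3(BJ)/def2-SVP, serves both levels; electronic energies in the gas phase are used throughout. The reaction energy of this step is -98.7 kcal/mol at B3LYP/def2-SVP, -103.9 kcal/mol at B3LYP-D3(BJ)/def2-SVP: the reaction energy shifts by -5.2 kcal/mol. Among the 296 steps counted for this class, the median shift is -4.1 kcal/mol and eight of ten fall between -5.8 kcal/mol and -3.1 kcal/mol; this step, not one of those counted, lies inside that span. With a further step of this class in hand, take 4.1 kcal/mol off its reaction energy at B3LYP/def2-SVP to estimate the one at B3LYP-D3(BJ)/def2-SVP, with a margin of 1.7 kcal/mol (how far that span reaches from its median); the margin is on the shift between the two levels alone, not on how accurate either level is. This step by the rule: -98.7 kcal/mol less 4.1 kcal/mol comes to -102.8 kcal/mol, against -103.9 kcal/mol at B3LYP-D3(BJ)/def2-SVP; the difference, 1.1 kcal/mol, is inside the margin; taken over unchanged, the value at B3LYP/def2-SVP would lie 5.2 kcal/mol from the one at B3LYP-D3(BJ)/def2-SVP.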